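The question is how high the barrier of the step `C/[N:2]=[N+:1](\C)[N-:7]C1CCC1.C[C:8]#[CH:5]>>C[N:2]1[N:1](C)[N:7](C2CCC2)[C:8](C)=[CH:5]1` stands and what its transition state looks like. The forecaster could see the structures, the bonds that change, the level and the medium, and it could see no number of the calculation.

As drawn, from left to right, this step is a 1,3-dipolar cycloaddition of an azimine to an alkyne.

Partner A is `C/[N:2]=[N+:1](\C)[N-:7]C1CCC1`, which bears N1, N2 and N7, and partner B is `[CH:5]#[C:8]C`, which bears C5 and C8. In partner A the three nitrogens form a chain, with N1 in the middle and N2 and N7 at its ends. A double bond is drawn between N2 and N1, N1 bears the formal positive charge and N7 the formal negative charge. N2 and N1 each carry a methyl group, and N7 carries a cyclobutyl ring. In partner B, C5 is the terminal alkyne carbon with its hydrogen, and C8 is the internal alkyne carbon with a methyl group. Two bonds form, N2-C5 and N7-C8, and these close a five-membered ring of N2, N1, N7, C8 and C5. N1 gains no new bond, because only the ends of the chain are joined to the alkyne. The triple bond C5-C8 is drawn as a double bond in the product, the double bond N2-N1 becomes a single bond, and the cyclobutyl ring stays as drawn.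

The forecaster reasoned that neither partner was activated, so that the barrier should be that of an unactivated dipole adding to an unactivated alkyne. The forecaster judged that the cyclobutyl group on N7 and the methyl group on C8 would keep N7-C8 the longer contact at the transition state. N2-C5 should be the shorter and more advanced one, since it would join the methylated nitrogen to the unsubstituted alkyne carbon. The forecaster expected a strongly exothermic step, since two strong sigma bonds would replace one alkyne pi bond and the delocalized pi system of the dipole. It concluded that the transition state should sit on the reactant side of the path, early and not central.

What do the frontier orbitals of the two molecules look like? Partner A has the HOMO of partner A at -5.6 eV at B3LYP-D3(BJ)/def2-SVP and the LUMO of partner A at -0.6 eV at B3LYP-D3(BJ)/def2-SVP. Partner B has the HOMO of partner B at -7.3 eV at B3LYP-D3(BJ)/def2-SVP and the LUMO of partner B at 1.3 eV at B3LYP-D3(BJ)/def2-SVP. Across the two partners, the gap from the HOMO of partner A to the LUMO of partner B at B3LYP-D3(BJ)/def2-SVP, 6.9 eV, and the gap from the HOMO of partner B to the LUMO of partner A at B3LYP-D3(BJ)/def2-SVP, 6.7 eV, are about the same.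

What follows is electronic energy at ωB97M-V/def2-TZVP on geometries from B3LYP-D3(BJ)/def2-SVP in the gas phase, with each barrier counted from the separated molecules, wherever nothing else is named. What does it cost to bring the partners into the shape of the saddle point? Partner A needs 17.7 kcal/mol of electronic energy to distort partner A into its transition-state shape at B3LYP-D3(BJ)/def2-SVP in the gas phase. Partner B needs 11.8 kcal/mol of electronic energy to distort partner B into its transition-state shape at B3LYP-D3(BJ)/def2-SVP in the gas phase. Against these stands an electronic interaction energy of -14.7 kcal/mol between the two distorted partners at the transition state at B3LYP-D3(BJ)/def2-SVP in the gas phase. The 17.7 kcal/mol of electronic energy to distort partner A, the 11.8 kcal/mol of electronic energy to distort partner B and the electronic interaction energy of -14.7 kcal/mol between them add up to the barrier of 14.8 kcal/mol in electronic energy above the separated molecules at B3LYP-D3(BJ)/def2-SVP in the gas phase.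

The step then faces a barrier that comes to 19.4 kcal/mol above the separated molecules, in electronic energy at ωB97M-V/def2-TZVP//B3LYP-D3(BJ)/def2-SVP in the gas phase. The blind forecast of 21.0 kcal/mol for the barrier in electronic energy above the separated molecules at ωB97M-V/def2-TZVP//B3LYP-D3(BJ)/def2-SVP in the gas phase proved 1.6 kcal/mol too high, which counts as a hit. The whole step comes to a -53.5 kcal/mol reaction energy between the separate, relaxed molecules of the two sides, in electronic energy at ωB97M-V/def2-TZVP//B3LYP-D3(BJ)/def2-SVP in the gas phase. In the calculation, the path has a single stage.

How long are the two new bonds at the saddle point? The optimised structure has N2-C5 at 2.07 Å at the transition state. The forecast of 2.15 Å for N2-C5 proved 0.08 Å too long, which counts as a hit. The other new bond stands at N7-C8 at 2.23 Å. The forecast of 2.35 Å for N7-C8 proved 0.12 Å too long, which counts as a hit. In the finished ring the two bonds come to N2-C5 at 1.40 Å at the product end of the path and N7-C8 at 1.46 Å.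

Bond orders are Wiberg bond orders in the IAO basis and charges are IAO charges, at B3LYP-D3(BJ)/def2-SVP. At the saddle point the two new bonds carry N2-C5 with a bond order of 0.39 at the transition state and N7-C8 with a bond order of 0.31. The bonds already present in the two partners show N2-N1 with a bond order of 1.27, N1-N7 with a bond order of 1.30 and C5-C8 with a bond order of 2.46. Charge passes between the molecules as well: partner A has given up 0.06 e of charge at the transition state, and partner B has taken up 0.06 e of charge at the transition state.

The last part of the question concerns the position of the saddle point on the path. For the two new bonds, N2-C5 stands at 35% of its change in bond order at the transition state, and N7-C8 stands at 32% of its change in bond order. On average the two forming bonds stand at 33% of their change in bond order, and at the transition state, N2-C5 and N7-C8 are about equally far along. The blind forecast that the transition state would be early holds: the saddle point is early.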